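The forecaster thought, on first seeing `C=C(N)C(O)C(C)=O` next to `C=C(N)C(C)(O)C=O`, of a carbon group shifting across a carbon-carbon bond while a proton crosses between the two oxygens. Writing this down for myself so I can redo the reasoning later.

What the drawings say, with labels: `C=[C:6](N)[CH:3]([OH:7])[C:4](C)=[O:1]>>C=[C:6](N)[C:4](C)([OH:1])[CH:3]=[O:7]`. C6 is the vinyl carbon that bears the amino group. In the reactant it is bonded to C3, the carbon with the hydroxyl group O7-H7. Next to C3 sits C4, the ketone carbon with a methyl group and O1. In the product C6 is on C4, the former H7 is on O1, and C3 is left as an aldehyde carbon. So C3-C6 breaks and C4-C6 forms. O7-H7 breaks and O1-H7 forms. C3-O7 rises to a double bond and C4-O1 drops to a single bond. The reacting atoms make a ring of six at the transition state.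

Now the reasoning of the forecast. The forecaster reasoned that a secondary alcohol and a methyl ketone become a tertiary alcohol and an aldehyde, and it reasoned that the two sides should lie close in energy. The transition state was therefore expected near the middle of the path. The forecaster pictured C6 bridging the two carbons there, so the bond from C3 to C6 should be clearly stretched. The proton was expected to sit roughly midway between the two oxygens. On the barrier, the forecaster argued that moving the proton across the arc between the oxygens is awkward, and it argued that coupling this to the carbon shift should cost energy. The forecaster thought the amino-substituted migrating group would temper that cost somewhat.

Next, what the calculation gives, geometry first. The bonds that break start from C3-C6 measuring 1.52 Å at the reactant end of the path and O7-H7 measuring 0.98 Å. The saddle point has lengths of 1.86 Å for C4-C6 and 1.55 Å for O1-H7 and 2.06 Å for C3-C6 and 1.06 Å for O7-H7 at the transition state. The new bonds finish with C4-C6 measuring 1.53 Å at the product end of the path and O1-H7 measuring 0.98 Å.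

To judge how far each bond has gone I need bond orders; the bond orders are of Wiberg's kind, in the IAO basis and the charges are IAO charges, at B3LYP-D3(BJ)/def2-SVP. For the carbon shift, C3-C6 stands at 69% of its change in bond order at the transition state, and C4-C6 stands at 51% of its change in bond order. For the proton, O7-H7 stands at 23% of its change in bond order, and O1-H7 stands at 22% of its change in bond order. By both lengths and bond orders, the proton sits nearer O7 than the roughly midway position that the forecaster expected. Over the whole set, the four forming and breaking bonds have made 41% of their change in bond order on average. As for the sequence, along the path C3-C6 changes before O7-H7, and along the path O7-H7 and O1-H7 change together. Also worth noting: the path has a single stage.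

The charges on the oxygens are worth a line. The calculation gives -0.39 e on O1 at the reactant end of the path and -0.54 e on O7. At the saddle point it gives -0.59 e on O1 at the transition state and -0.41 e on O7.

Now the energies. Convention for these notes: the level is ωB97M-V/def2-TZVP//B3LYP-D3(BJ)/def2-SVP in the gas phase and the energies are given in electronic energy, unless something else is named; a barrier is counted from the minimum at the reactant end of the path. The calculation gives a barrier of 48.4 kcal/mol in electronic energy above the minimum at the reactant end of the path at ωB97M-V/def2-TZVP//B3LYP-D3(BJ)/def2-SVP in the gas phase. From end to end it gives a reaction energy of 5.8 kcal/mol in electronic energy between the minima at the two ends of the path at ωB97M-V/def2-TZVP//B3LYP-D3(BJ)/def2-SVP in the gas phase. At this level and between these minima, the step is more uphill than the forecaster's guess of "close in energy" suggested.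

Item by item, then. On the place of the transition state: the blind forecast that the transition state would be central holds: the transition state is central. On the carbon-carbon bond that breaks: the blind forecast of 2.05 Å for C3-C6 at the transition state came out 0.01 Å too short, which counts as a hit. On the oxygen-hydrogen bond that breaks: the forecast of 1.20 Å for O7-H7 came out 0.14 Å too long, which counts as a hit. On the barrier: the blind forecast of 32.0 kcal/mol for the barrier in electronic energy above the minimum at the reactant end of the path at ωB97M-V/def2-TZVP//B3LYP-D3(BJ)/def2-SVP in the gas phase came out 16.4 kcal/mol too low.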